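Notes to self on this one. All the forecaster could see was the drawn step, `CCC[C:7](=[CH2:9])[C:1](C(=O)OC)=[N+:4]=[N-:8]>>CCC[C:7]1=[C:1](C(=O)OC)[N:4]=[N:8][CH2:9]1`, along with the bonds that change, the level, the medium and what was asked. It could see no number of the calculation: no energy, no distance and no charge. As drawn, from left to right, this step is a 1,5-electrocyclisation of a vinyldiazo compound to a 3H-pyrazole.

Reading the drawing before touching anything computed. C1 carries the ester group and the diazo group, whose atoms run C1, N4, N8, with a formal plus on N4 and a formal minus on N8. C1 is also bonded to C7, and C7 carries the propyl chain and a double bond to the methylene end C9. On the right side, N8 is bonded to C9. That makes C9-N8 the one bond that forms, and nothing in the drawing breaks. C7-C1 rises to a double bond, and C9-C7 and C1-N4 each drop to a single bond. The product is drawn with a five-membered ring that holds a carbon-carbon double bond and a nitrogen-nitrogen double bond, with the ester group still attached.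

So what would one say from this alone? The forecaster pictured C9, C7, C1, N4 and N8 as one conjugated chain. It reasoned that the ester group would hold on to the charge of the diazo carbon and push the barrier up somewhat. The forecaster thought the propyl group would add a minor penalty at C9. The forecaster assumed that the reactant would have to rotate out of an extended shape into a bent one at a cost that would appear in the barrier. It concluded that these terms would fix its figure for the barrier. The forecaster argued that a clearly downhill step should place the transition state roughly midway. It expected a central transition state. It also expected the forming bond to be long at that point.

Now the calculation, and the height of the climb comes first. The level is ωB97M-V/def2-TZVP//B3LYP-D3(BJ)/def2-SVP in the gas phase and the energies are given in enthalpy, unless something else is named; a barrier is counted from the reactant at its lowest located minimum. Keeping the structures of the saddle point and of the minima on both sides as B3LYP-D3(BJ)/def2-SVP gave them, the barrier in enthalpy above the reactant at its lowest located minimum in the gas phase is 24.9 kcal/mol at B3LYP-D3(BJ)/def2-SVP, 23.0 kcal/mol at B3LYP-D3(BJ)/6-31G(d), 27.6 kcal/mol at M06-2X/6-31G(d), 26.9 kcal/mol at ωB97X-D/def2-TZVP and 26.0 kcal/mol at ωB97M-V/def2-TZVP. The blind forecast of 22.0 kcal/mol for the barrier in enthalpy above the reactant at its lowest located minimum at ωB97M-V/def2-TZVP//B3LYP-D3(BJ)/def2-SVP in the gas phase came out 4.0 kcal/mol too low.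

Does a surrounding medium move that climb? Going from the gas phase to the SMD (solvation model based on density) continuum model of acetonitrile at B3LYP-D3(BJ)/def2-SVP, in electronic energy, moves the barrier, counted from the reactant at its lowest located minimum, by 0.7 kcal/mol, which counts as about the same. Going from the gas phase to the SMD (solvation model based on density) continuum model of toluene at B3LYP-D3(BJ)/def2-SVP, in electronic energy, moves the barrier, counted from the reactant at its lowest located minimum, by 0.2 kcal/mol, which counts as about the same.

Between the two sides of the step the calculation has a reaction energy in enthalpy between the separate, relaxed molecules of the two sides at ωB97M-V/def2-TZVP//B3LYP-D3(BJ)/def2-SVP in the gas phase that comes to -10.5 kcal/mol. The path runs in one stage.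

Next, the new bond. The closed ring carries C9-N8 at 1.47 Å at the product end of the path. The saddle point carries C9-N8 at 2.16 Å at the transition state. The forecast of 2.15 Å for C9-N8 came out 0.01 Å too short, which counts as a hit.

By bond order is meant the Wiberg bond order in the IAO basis, by charge the IAO charge, at B3LYP-D3(BJ)/def2-SVP. At the atoms that join, the structures give C9 with a charge of -0.33 e at the reactant end of the path, then C9 with a charge of -0.34 e at the transition state. Its partner has N8 with a charge of -0.07 e at the reactant end of the path, then N8 with a charge of -0.07 e at the transition state.

How far has the new bond come at the saddle point? C9-N8 stands at 41% of its change in bond order, with C9-N8 with a bond order of 0.45. Along the chain the saddle point also shows C7-C1 with a bond order of 1.33, C9-C7 with a bond order of 1.43 and N4-N8 with a bond order of 2.14. The blind forecast that the transition state would be central holds: this is a central transition state.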